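Bonds to make and break, read off `C[C:5]([O:6][CH2:8][C:3](Cl)=[CH2:2])=[S:9]>>C[C:5](=[O:6])[S:9][CH2:2][C:3](Cl)=[CH2:8]`: S9-C2 is the new one, O6-C8 the one that goes. As drawn, from left to right, this step is a [3,3] rearrangement of an O-allylic thiono compound to the S-allylic thiolo compound, drawn as one step. The left side is a thiono compound of acetic acid: S9 is double-bonded to C5, and O6 ties C5 to a chloroallyl group through C8. The right side is its isomer, the thiolo compound: O6 is double-bonded to C5, and S9 ties C5 to the chloroallyl group through C2. On the left, C2 is the terminal methylene of the alkene and C8 the methylene next to oxygen; on the right, C8 is the terminal methylene and C2 the one next to sulfur. C5-O6 rises to a double bond and S9-C5 drops to a single bond. In the allyl part, C8-C3 rises to a double bond and C3-C2 drops to a single bond. C3 carries the chlorine, C5 a methyl group. The class is one in which one molecule becomes another; both reaction energies are differences between the reactant and the product, each at its lowest located minimum, product side less reactant side; the level is B3LYP-D3(BJ)/def2-SVP in the gas phase, for geometries and harmonic frequencies too; 298.15 K, every species an ideal gas at 1 atm. For this step the calculation gives a reaction energy of -12.6 kcal/mol in electronic energy and of -13.7 kcal/mol in free energy: its correction is -1.1 kcal/mol. By itself the entropy term is -0.4 kcal/mol: no molecule is gained or lost, so little free motion is traded for vibration or back; beside the entropy term stands -0.7 kcal/mol of zero-point energy and thermal enthalpy. Taking every class together, over 14,077 computed steps in which one molecule becomes another, none larger than 26 non-hydrogen atoms, the median correction is 0.0 kcal/mol, four in five from -1.7 kcal/mol to +2.8 kcal/mol; a step of an unknown class can go by its electronic reaction energy alone, give or take 2.8 kcal/mol. In this one class 344 steps are counted: median correction -1.0 kcal/mol, four fifths of them between -1.8 kcal/mol and -0.2 kcal/mol; this step lies inside that range. The finer rule puts the reaction energy in free energy of a further step of the class at its electronic reaction energy less 1.0 kcal/mol, margin 0.8 kcal/mol, that range's farthest reach from its median; what the margin covers is the correction's spread, not the error of a reaction energy. On this step the coarser rule adds nothing: -12.6 kcal/mol against -13.7 kcal/mol computed, 1.1 kcal/mol apart, inside the coarser rule's margin of 2.8 kcal/mol. By the class's median, -12.6 kcal/mol less 1.0 kcal/mol, the estimate for this step is -13.6 kcal/mol: a gap of 0.1 kcal/mol to the computed -13.7 kcal/mol, inside the class's margin of 0.8 kcal/mol; on this step the class's rule is the closer of the two.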